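Note to self, for when I come back to this one. Start with what sits on the reacting atoms. In `[CH:6]#[C:3]c1ccccn1` the triple bond joins C3 and C6: C3 carries the pyridine ring, through the ring carbon right next to the ring nitrogen, and C6 carries one hydrogen. In `[N-:9]=[N+:2]=[O:8]` the chain runs N9, N2, O8, with a formal minus on N9, a formal plus on N2, and nothing further attached at either end. The whole step, with labels: `[N-:9]=[N+:2]=[O:8].c1ccc([C:3]#[CH:6])nc1>>c1ccc(-[c:3]2[o:8][n:2][n:9][cH:6]2)nc1`.

The step drawn here, read from left to right, is a 1,3-dipolar cycloaddition of nitrous oxide to an alkyne.

Read off the drawing, two bonds form: O8-C3 and N9-C6. O8 lands on the carbon with the pyridine ring, N9 on the carbon with the hydrogen. N2 gains no new partner and stays between O8 and N9. C3, C6, N9, N2 and O8 make up the five-membered ring of the product, with the pyridine ring still on C3 and the hydrogen still on C6. The reacting atoms also form a ring of five at the transition state.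

Convention for everything below: energies are given in electronic energy at B3LYP-D3(BJ)/def2-SVP in the gas phase and a barrier is counted from the complex of the two partners, unless something else is named. Likewise, the bond orders are of Wiberg's kind, in the IAO basis.

How high is the transition state above the complex? The calculation gives a barrier of 26.8 kcal/mol above the complex of the two partners, in electronic energy at B3LYP-D3(BJ)/def2-SVP in the gas phase. Beside it stands a barrier of 31.0 kcal/mol above the complex of the two partners, in electronic energy at ωB97M-V/def2-TZVP//B3LYP-D3(BJ)/def2-SVP in the gas phase.

Where on the path does the transition state lie? 31% of the stretch of the path in which the bonds change lies before the transition state. And how far have the bond changes come there? Judged by how far the bond changes have come at the transition state, 26% on average (under 40% early, over 60% late), the transition state is early; the per cent of the stretch says where it lies on the way, which is another measure. The path runs in one stage.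

Now the atom pairs of the two new bonds, O8 with C3 and N9 with C6, at the next stop: once 50% of the stretch of the path in which the bonds change lies behind, the electronic energy at B3LYP-D3(BJ)/def2-SVP in the gas phase has come to 19.4 kcal/mol above the complex of the two partners; O8-C3 measures 2.03 Å (bond order 0.48), N9-C6 measures 1.76 Å (0.73). Then the same two bonds, O8-C3 and N9-C6, once again: once 96% of that stretch lies behind, the energy has come to -31.4 kcal/mol; O8-C3 measures 1.47 Å (bond order 1.04), N9-C6 measures 1.40 Å (1.22).

From the point at 96% of that stretch the energy has 13.6 kcal/mol yet to fall to the minimum at the product end of the path. The step has a -45.0 kcal/mol reaction energy between the minima at the two ends of the path, in electronic energy at B3LYP-D3(BJ)/def2-SVP in the gas phase.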